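`[N-:9]=[N+:8]=[O:7].C[C:1](C1CCC1)=[CH2:2]`

To see which bonds have to be made and broken between N9, O7, C1 and C2, start from the drawing: `[N-:9]=[N+:8]=[O:7].C[C:1](C1CCC1)=[CH2:2]>>C[C@:1]1(C2CCC2)[N:9]=[N:8][O:7][CH2:2]1`. As drawn, from left to right, this step is a 1,3-dipolar cycloaddition of nitrous oxide to an alkene.

Nitrous oxide, `[N-:9]=[N+:8]=[O:7]`, is a chain of three atoms: N9 at one end with a formal negative charge, N8 in the middle with a formal positive charge, and O7 at the other end, with double bonds drawn along the chain. The alkene, `[CH2:2]=[C:1](C)C1CCC1`, has its double bond between C1 and C2. C2 is a methylene end with two hydrogens. C1 carries a methyl group and a cyclobutyl group, a four-membered carbon ring attached through one of its carbons. The product, `C[C@@:1]1(C2CCC2)[CH2:2][O:7][N:8]=[N:9]1`, is a five-membered ring of C1, N9, N8, O7 and C2: two carbons, two nitrogens and one oxygen. Two bonds form: O7-C2 and N9-C1. O7-N8 drops to a single bond, and C2-C1 drops to a single bond. The formal charges on N9 and N8 are gone in the product, where those two atoms are joined by a double bond. C1 now bears four different partners, the methyl group, the cyclobutyl group, N9 and C2, and is drawn with one definite configuration.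

Both levels are run on one set of geometries, from B3LYP-D3(BJ)/def2-SVP; the energies are electronic, in the gas phase; by reaction energy is meant the difference between the separate, relaxed molecules of the two sides. For this step the calculation gives a reaction energy of -9.0 kcal/mol at B3LYP-D3(BJ)/def2-SVP and of -13.2 kcal/mol at ωB97M-V/def2-TZVP; the shift is -4.2 kcal/mol. In this class, with 284 steps counted, the same change of level shifts the reaction energy by -4.8 kcal/mol in the median, by -6.0 kcal/mol to -3.9 kcal/mol in eight of ten; among those counted, this step lies inside that span. As to a further step of the class, take 4.8 kcal/mol off the value at B3LYP-D3(BJ)/def2-SVP, and the result estimates that step's reaction energy at ωB97M-V/def2-TZVP, usually to within 1.2 kcal/mol, that span's farthest reach from its median; the margin is on the shift between the two levels alone, not on how accurate either level is. Worked on this step, -9.0 kcal/mol less 4.8 kcal/mol makes -13.8 kcal/mol; the calculation at ωB97M-V/def2-TZVP has -13.2 kcal/mol; the two values lie 0.6 kcal/mol apart, inside the margin; if the 4.8 kcal/mol is left out, the gap comes to 4.2 kcal/mol.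

How often such an estimate holds was counted on some computed cases of the class; for further cases it may hold less often.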